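Question: what is the barrier of the step drawn here, where does it stand among the steps of its class, and what is to be allowed for on a next step of that class?

In `CC(C)(C)[C:1](=[CH2:4])[CH2:3][N+:6](C)(C)[O-:8]>>CC(C)(C)[C:1]([CH2:4][O:8][N:6](C)C)=[CH2:3]`, C1 carries a tert-butyl group and stands next to two methylene carbons, C3 and C4, while N6 carries two methyl groups.

As drawn, from left to right, this step is a [2,3]-Meisenheimer rearrangement of an allylic amine oxide.

The reactant is neutral overall and has two formal charges: N6 is positive and is bonded to C3, O8 and both methyl groups, and O8 is negative and has N6 as its one bonded neighbour. C1 is double-bonded to the terminal carbon C4 and single-bonded to C3, which joins the alkene to the nitrogen. In the same step, C3-N6 breaks and C4-O8 forms, C4-C1 drops to a single bond, and C1-C3 rises to a double bond. New in the product are the C4-O8 bond and the C1-C3 double bond: C4 now bears O8, C3 is the terminal methylene carbon, and N6 and O8 are uncharged.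

Geometries from B3LYP-D3(BJ)/def2-SVP; on them electronic energies in the gas phase, barriers from the reactant at its lowest located minimum.

-1.6 kcal/mol: by so much this step's barrier moves from M06-2X/def2-TZVP, 25.5 kcal/mol, to ωB97M-V/def2-TZVP, 23.9 kcal/mol.

Its class, 33 steps computed alike, has a median of -1.5 kcal/mol for that change, with eight of ten from -1.9 kcal/mol to +0.2 kcal/mol: this step lies inside that span.

Here the allowance outweighs the class's median move, -1.5 kcal/mol; the barrier at ωB97M-V/def2-TZVP of a next step computed alike is estimated by its barrier at M06-2X/def2-TZVP with the class's median added, give or take 1.7 kcal/mol: of the steps counted, eight of ten or more bear that out.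

Left as it stands, this step's 25.5 kcal/mol at M06-2X/def2-TZVP lies 1.6 kcal/mol from its barrier at ωB97M-V/def2-TZVP; adding the median gives 24.0 kcal/mol and leaves 0.1 kcal/mol: within the allowance.

This step is itself among the 33 steps counted.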